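Notes to self on one step: `COC(=O)[C@:7]12[C@@H](C3CC3)C[C@H:1]([CH:5]=[CH:4]1)[O:6][C:2]2=O>>COC(=O)[C:7]1=[CH:4][CH:5]=[CH:1]C[C@@H]1C1CC1.O=[C:2]=[O:6]`.

The forecaster's first thought: the bridging lactone should leave as carbon dioxide, and a conjugated cyclohexadiene should stay behind.

As drawn, from left to right, this step is a retro-Diels-Alder loss of carbon dioxide from the bicyclic adduct of a 2-pyrone and an alkene.

Reading the drawing first. C7 is a bridgehead carrying the ester group, and C1 is the other bridgehead. Three bridges run between them: C2 with O6 as the lactone, C4 with C5 as the alkene, and a two-carbon bridge made of a methylene and the carbon bearing the cyclopropyl group. Two bonds break, C7-C2 and C1-O6. O6-C2 rises to a double bond in carbon dioxide. C4-C5 drops to a single bond, and C7-C4 and C5-C1 each rise to a double bond.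

The forecaster judged C1-O6 the weaker of the two breaking bonds. It reasoned that the carbon of this bond was allylic, and that its oxygen would readily become a terminal oxygen of carbon dioxide. C1-O6 should then be stretched further than C7-C2 at the transition state. C7-C2 was thought to be the harder bond to break, at a bridgehead bearing the ester group. Conjugation with that ester group should still help this bond loosen. The forecaster concluded that both bonds would be substantially but not fully broken at a central transition state. The forecaster argued from the product side for the barrier: a conjugated diene and very stable carbon dioxide should form there.

On to the calculation, one bond at a time, starting at the bridgehead with the ester group. The calculation has C7-C2 at 1.54 Å at the reactant end of the path and C7-C2 at 1.83 Å at the transition state. The forecast of 2.05 Å for C7-C2 is 0.22 Å longer than the calculated value.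

Next comes the bridge through oxygen. The optimised structures have C1-O6 at 1.45 Å at the reactant end of the path and C1-O6 at 2.14 Å at the transition state. The forecast of 2.25 Å for C1-O6 is 0.11 Å longer than the calculated value and counts as a hit.

How far along is each bond at the saddle point? By bond order is meant the Wiberg bond order in the IAO basis, by charge the IAO charge, at B3LYP-D3(BJ)/def2-SVP. The two breaking bonds stand at a bond order of 0.55 for C7-C2 at the transition state and a bond order of 0.28 for C1-O6. Around the ring there is a bond order of 1.23 for C7-C4, a bond order of 1.39 for C5-C1 and a bond order of 1.48 for C4-C5. The departing unit has a bond order of 1.52 for O6-C2. Its oxygen carries -0.33 e on O6 at the reactant end of the path and -0.43 e on O6 at the transition state. Its carbon carries 0.51 e on C2 at the reactant end of the path and 0.53 e on C2 at the transition state. In terms of progress, C7-C2 stands at 39% of its change in bond order, and C1-O6 stands at 69% of its change in bond order. The two breaking bonds have made 54% of their change in bond order on average. The blind forecast that the transition state would be central holds: the saddle point is central.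

That leaves the height of the climb. Energies are given in electronic energy at PBE0-D3(BJ)/def2-SVP//B3LYP-D3(BJ)/def2-SVP in the gas phase, unless something else is named, and a barrier is counted from the minimum at the reactant end of the path. The calculation gives a barrier in electronic energy above the minimum at the reactant end of the path at PBE0-D3(BJ)/def2-SVP//B3LYP-D3(BJ)/def2-SVP in the gas phase that comes to 33.8 kcal/mol. The blind forecast of 29.0 kcal/mol for the barrier in electronic energy above the minimum at the reactant end of the path at PBE0-D3(BJ)/def2-SVP//B3LYP-D3(BJ)/def2-SVP in the gas phase lies 4.8 kcal/mol under the calculated value.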